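`CO[C:5]1=[C:3](C(C)C)[C@H:1]2CC[C@@H:8]1[C:7]2=[O:2]>>CO[C:5]1=[CH:8]CC[CH:1]=[C:3]1C(C)C.[C-:7]#[O+:2]`

`CO[C:5]1=[C:3](C=O)[C@H:1]2CC[C@@H:8]1[C:7]2=[O:2]>>CO[C:5]1=[CH:8]CC[CH:1]=[C:3]1C=O.[C-:7]#[O+:2]`

Read from left to right, both reactions drawn here are of one class: each is a cheletropic loss of carbon monoxide from a cyclic ketone to a diene.

In both reactions the skeleton stays the same: a six-membered carbon ring, spanned by a one-carbon bridge that is a ketone. Two ring carbons share a double bond, and one of them, C5, carries a methoxy group. The bridge carbon is C7, doubly bonded to O2 and tied to the two bridgehead carbons, C1 and C8.

The bond changes are the same in the isopropyl member and the formyl member. C1-C7 and C8-C7 break, and no two atoms that were apart become joined. C1-C3 rises to a double bond, C5-C8 rises to a double bond, C7-O2 rises to a triple bond, and C3-C5 drops to a single bond.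

The one change between the members is the group on C3: an isopropyl group in the isopropyl member, a formyl group in the formyl member. C3 is the other carbon of the starting double bond. It keeps all its neighbours, and it stands next to C1, a bridgehead that loses its bond to C7.

The products are carbon monoxide, made of C7 and O2, and the ring diene, which still carries both groups.

No structure is optimised anew for the other kind of energy: geometries and harmonic frequencies are those of B3LYP-D3(BJ)/def2-SVP; gaps of 1.0 kcal/mol or less are left uncalled; the numbers compared are barriers at B3LYP-D3(BJ)/def2-SVP in the gas phase; the zero of both barriers is the reactant at its lowest located minimum; the zero-point-corrected energy is the electronic energy plus the zero-point energy of the harmonic vibrations.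

In electronic energy the calculation gives 33.7 kcal/mol for the isopropyl member and 35.2 kcal/mol for the formyl member; the gap is 1.5 kcal/mol, and the lower barrier is the isopropyl member's.

The barriers in the zero-point-corrected energy are 31.6 kcal/mol for the isopropyl member and 32.5 kcal/mol for the formyl member; the gap, 0.9 kcal/mol, is too close to call.

The barriers move by -2.1 kcal/mol for the isopropyl member and by -2.7 kcal/mol for the formyl member between electronic energy and the zero-point-corrected energy; taken as the formyl member's barrier less the isopropyl member's, the gap is +1.5 kcal/mol in electronic energy and +0.9 kcal/mol in the zero-point-corrected energy, a move of 0.6 kcal/mol.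

Over 320 counted pairs, made of 264 reactions of this class, the same change of the kind of energy moves a barrier by 2.6 kcal/mol in the median and a pair's gap by 0.1 kcal/mol, sizes without sign; eight of ten gaps move by 0.2 kcal/mol or less; where the gap is called in electronic energy, in 131 pairs, the order holds in the zero-point-corrected energy in 125, turns in none and is too close to call in 6; this pair is among those counted.

If a further pair of this class is in question, the gap in electronic energy stands for the gap in the zero-point-corrected energy, give or take 0.2 kcal/mol in eight cases of ten; a single barrier is another matter: its median move, 2.6 kcal/mol, is at least twice the gap's, 0.1 kcal/mol; these numbers leave aside how near the harmonic treatment comes to the truth.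

This pair's gap moves by 0.6 kcal/mol, beyond the allowance of 0.2 kcal/mol; and the order that is called in electronic energy cannot be called in the zero-point-corrected energy.

How often such an estimate holds was counted on some computed cases of the class; for further cases it may hold less often.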